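Look at what sits on the reacting atoms in this drawing: `N#Cc1ccc([C@@H:6]([CH:1]=[CH2:7])[O:2][C:5](C(Cl)(Cl)Cl)=[NH:3])cc1>>N#Cc1ccc(/[CH:6]=[CH:1]/[CH2:7][NH:3][C:5](C(Cl)(Cl)Cl)=[O:2])cc1`. As drawn, from left to right, this step is a [3,3]-sigmatropic rearrangement of an allylic imidate to an amide (the Overman type).

Take the left side. C6 carries a hydrogen, a benzene ring with a cyano group para to it, the vinyl group made of C1 and C7, and the oxygen O2. What is O2 attached to on its other side? To C5, the imidate carbon, which bears a trichloromethyl group and a double bond to N3, and N3 carries one hydrogen. At the end of the vinyl group, C7 is a methylene end, double-bonded to C1, and C1 carries one hydrogen. C6 is a stereocentre, drawn with a defined configuration.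

Now the right side. What molecule is it? An amide: C5 is a carbonyl carbon with O2 as its oxygen, the trichloromethyl group stands on C5, and N3, with one hydrogen, links C5 to C7, which has two hydrogens. C7 is joined to C1, and C1 to C6 by a double bond drawn trans, with the cyano-bearing ring on C6. This molecule has no stereocentre.

Which bond is new? N3-C7 forms, joining the nitrogen to the methylene end. Which is gone? O2-C6 breaks, and the oxygen leaves the carbon that carries the ring. At the imidate end, C5-O2 rises to a double bond and N3-C5 drops to a single bond. In the allyl part, C6-C1 rises to a double bond and C1-C7 drops to a single bond.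

By reaction energy is meant the difference between the reactant and the product, each at its lowest located minimum; the energies are electronic, in the gas phase; only the level of the energy changes: the geometries are those of B3LYP-D3(BJ)/def2-SVP. For this step the calculation gives a reaction energy of -24.1 kcal/mol at B3LYP-D3(BJ)/def2-SVP and of -22.5 kcal/mol at B3LYP-D3(BJ)/def2-TZVP, a shift of +1.6 kcal/mol. Among the 279 steps counted for this class, the median shift is +1.6 kcal/mol and eight of ten fall between +0.6 kcal/mol and +2.5 kcal/mol; among those counted, this step lies inside that span. As to a further step of the class, its reaction energy at B3LYP-D3(BJ)/def2-SVP plus 1.6 kcal/mol stands for the one at B3LYP-D3(BJ)/def2-TZVP, allowing 1.0 kcal/mol, as far as that span reaches from the median; the margin tells how well the one level can stand in for the other in this class, not how accurate either is. Worked on this step, -24.1 kcal/mol plus 1.6 kcal/mol makes -22.5 kcal/mol: the value at B3LYP-D3(BJ)/def2-TZVP, to the tenth.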